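Which bonds have to be made and broken in `O=[N+]([O-])c1cccc([C:7]([CH:8]=[CH2:6])=[N+:5]=[N-:2])c1>>O=[N+]([O-])c1cccc([C:7]2=[CH:8][CH2:6][N:2]=[N:5]2)c1`, and how far does the barrier of this step depend on the kind of calculation?

The step drawn here, read from left to right, is a 1,5-electrocyclisation of a vinyldiazo compound to a 3H-pyrazole.

One bond has to be made: C6-N2 forms, between the terminal carbon of the vinyl group and the terminal nitrogen of the diazo group. No bond has to be broken outright. What changes besides is the order of two carbon-carbon bonds and a carbon-nitrogen bond: C6-C8 drops to a single bond, C8-C7 rises to a double bond, and C7-N5 drops to a single bond.

Now take the reactant atom by atom. C7 is the carbon that carries the diazo group, and it has three neighbours: N5, C8 and a phenyl ring. That phenyl ring carries a nitro group meta to C7, and neither the ring nor the nitro group is among the bonds named above. N5 is the central nitrogen of the diazo group, with a formal positive charge, and N2 is its terminal nitrogen, with a formal negative charge; a double bond joins the two as drawn. C8 bears one hydrogen and is joined to C7 and, by a double bond, to C6. C6 is a methylene end with two hydrogens. The chain N2, N5, C7, C8, C6 is therefore five atoms long, with N2 and C6 at its two ends.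

In the product those two ends are joined, and the chain has become a five-membered ring of two nitrogens and three carbons. N2 and N5 carry no formal charge and stand in the ring joined by a double bond, C6 is a saturated methylene between C8 and N2, and C7 bears the phenyl ring.

The geometries come from B3LYP-D3(BJ)/def2-SVP; the barriers, electronic energies in the gas phase, count from the reactant at its lowest located minimum. This step's barrier is 27.6 kcal/mol at M06-2X/def2-TZVP and 24.6 kcal/mol at ωB97M-V/def2-TZVP: it moves by -3.0 kcal/mol. Eight of ten of the 54 steps of its class computed alike show a move between -3.8 kcal/mol and -3.0 kcal/mol, with a median of -3.4 kcal/mol: this step lies at the upper edge of that span. What to allow for on a next step of this class computed alike: 0.4 kcal/mol around the barrier at M06-2X/def2-TZVP with the class's median added, as in eight of ten or more of these steps. On this step itself 27.6 kcal/mol with the median added gives 24.2 kcal/mol, 0.4 kcal/mol from the 24.6 kcal/mol at ωB97M-V/def2-TZVP: within that allowance.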